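`[H]/[N:7]=[C:8](\C)[CH:5]=[C:6]=C.[CH4:4]`

N7 carries one hydrogen and is double-bonded to C8, and C8 carries a methyl group. Next to C8 stands C5, a carbon with one hydrogen, joined to C8 by a single bond and double-bonded to C6. C6 is the central carbon of an allene with a methylene end, and the whole molecule is an imine at one end and an allene at the other. The partner is methane, with its carbon labelled C4 and one of its four hydrogens named H4. The reaction as drawn is `[H]/[N:7]=[C:8](\C)[CH:5]=[C:6]=C.[CH4:4]>>C=[C:6](/[CH:5]=[C:8](/C)[NH2:7])[CH3:4]`. This step is classed by the bonds that change in it: a carbon-carbon bond forms, a hydrogen-nitrogen bond forms, a carbon-hydrogen bond breaks, a carbon-carbon single bond becomes a double bond, a carbon-carbon double bond becomes a single bond and a carbon-nitrogen double bond becomes a single bond; the other members are steps that start from two molecules, taken from a public data set and computed anew, that share this pattern. In the steps of one class the same bonds change and the same ones share an atom; the members have at most 9 non-hydrogen atoms. The C4-H4 bond of methane breaks. H4 ends up on N7, where the new bond N7-H4 forms, and C4 ends up on C6, where the new bond C4-C6 forms. Along the chain, C8-N7 drops to a single bond, C8-C5 rises to a double bond and C6-C5 drops to a single bond. At the saddle point the reacting atoms form a ring of six atoms, four from the unsaturated molecule, N7, C8, C5 and C6, and two from methane, C4 and H4. In the product, C6 bears a new methyl group built on C4, and N7 is an amino group with two hydrogens on C8. B3LYP-D3(BJ)/def2-SVP for energies, geometries and harmonic frequencies alike, ideal gases at 298.15 K and 1 atm each; in this class two molecules meet at the saddle point, and barriers count from the separated molecules. A Gibbs free energy of activation adds to the electronic barrier the changes in zero-point energy, thermal enthalpy and, times minus the temperature, entropy. A correction of +7.9 kcal/mol leads from this step's barrier of 43.5 kcal/mol in electronic energy to 51.4 kcal/mol in free energy. At the saddle point the two partners travel and tumble as one body; the free motion that is lost shows in the entropy term, +10.1 kcal/mol by itself. In the 48 steps counted for this class the median correction is +10.1 kcal/mol, four in five from +8.0 kcal/mol to +11.2 kcal/mol; this step's correction lies under that range. A margin of 2.1 kcal/mol around the electronic barrier plus 10.1 kcal/mol took in at least four in five of these steps: keep it for a further step. Checked on this step itself: 53.6 kcal/mol from the rule, 51.4 kcal/mol from the calculation, a distance of 2.2 kcal/mol, outside the margin.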